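`[H]/N=C(\N)[N@@H+:7]([O-:8])[CH3:1]`

Look at N7 as drawn, you will see that it carries the methyl carbon C1, the oxygen O8, a hydrogen and a carbon that bears two further nitrogens: `[H]/N=C(\N)[N@@H+:7]([O-:8])[CH3:1]>>[H]/N=C(\N)[NH:7][O:8][CH3:1]`. In this step a carbon-oxygen bond forms and a carbon-nitrogen bond breaks; the steps of its class, steps that start from one molecule, taken from a public data set and computed anew, all share this pattern of bonds between the same elements. Membership goes by the changing bonds and by which of them share an atom, not by what else the molecule bears; the largest member has 10 non-hydrogen atoms.

Which atoms take part in this step? You need three: C1, N7 and O8. In the reactant, C1 has three hydrogens and N7 as its one heavy neighbour, and N7 and O8 are directly bonded to each other. What charges are drawn? N7 bears a formal plus charge and its neighbour O8 a formal minus charge, and the two cancel, which makes the reactant a neutral molecule with separated charges. O8 has N7 as its sole bonding partner. What stands next to N7? The neighbouring carbon holds an amino group and a doubly bonded imine nitrogen, and that imine nitrogen has its own hydrogen. N7 has four different substituents and is drawn with a defined configuration. Where is C1 in the product? C1-N7 breaks and C1-O8 forms, which places the methyl group on O8. O8 now bears C1 and N7 and has no formal charge, and N7, also uncharged, bears three substituents: O8, its hydrogen and the carbon with the two further nitrogens.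

The geometries come from B3LYP-D3(BJ)/def2-SVP; the barriers, electronic energies in the gas phase, count from the minimum at the reactant end of the path. This step's barrier is 59.8 kcal/mol at B3LYP/def2-SVP and 60.4 kcal/mol at B3LYP-D3(BJ)/def2-SVP: it moves by +0.6 kcal/mol. The class's own record, 145 steps computed alike: a median move of +0.8 kcal/mol, eight of ten from +0.2 kcal/mol to +1.2 kcal/mol: this step lies inside that span. For a next step computed alike expect the barrier at B3LYP-D3(BJ)/def2-SVP within 0.6 kcal/mol of its barrier at B3LYP/def2-SVP plus the class's median: the sum lay that near in eight of ten or more of the steps counted. If nothing is added, this step's barrier at B3LYP/def2-SVP is 0.6 kcal/mol off the one at B3LYP-D3(BJ)/def2-SVP; adding the median gives 60.6 kcal/mol and leaves 0.2 kcal/mol: within the allowance. This step is one of the 145 steps counted.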